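`C[Si](C)(C)[c:1]1c(=O)o[cH:4][cH:2][cH:3]1.Br[C:9]#[CH:6]`

The bonds to be made are C1-C6 and C4-C9, and no bond has to be broken outright. The step as drawn is `C[Si](C)(C)[c:1]1c(=O)o[cH:4][cH:2][cH:3]1.Br[C:9]#[CH:6]>>C[Si](C)(C)[C@@:1]12C(=O)O[C@@H:4]([CH:2]=[CH:3]1)[C:9](Br)=[CH:6]2`.

The step drawn here, read from left to right, is a Diels-Alder reaction of a 2-pyrone with an alkyne.

What is the ring partner? `C[Si](C)(C)[c:1]1[cH:3][cH:2][cH:4]oc1=O` is a six-membered ring of five carbons and one oxygen. Going round it, the atoms are C1, C3, C2, C4, the ring oxygen and the carbonyl carbon, which closes back onto C1. C1 bears the trimethylsilyl group. C4 bears one hydrogen and the ring oxygen. C3 and C2 each bear one hydrogen. The diene is the run of four carbons C1, C3, C2, C4, with C1 and C4 as its ends.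

What is the other partner? `[CH:6]#[C:9]Br` is an alkyne of two carbons. C9 bears the bromine, C6 bears a hydrogen, and C6-C9 is the triple bond.

Which end joins which? C6, the carbon with the hydrogen, joins C1, the carbon with the trimethylsilyl group. C9, the carbon with the bromine, joins C4, the carbon with the ring oxygen.

What becomes of the bonds already there? C1-C3 and C2-C4, the two double bonds of the diene, each drops to a single bond. C3-C2 rises to a double bond. C6-C9 drops to a double bond.

What is new in the product? `C[Si](C)(C)[C@:1]12[CH:3]=[CH:2][C@H:4](OC1=O)[C:9](Br)=[CH:6]2` holds a new six-membered ring of carbons, C1, C6, C9, C4, C2 and C3, and the carbonyl carbon and ring oxygen now span C1 and C4 as a bridge of two atoms. C1 now bears the trimethylsilyl group, the carbonyl carbon, C3 and C6. C4 now bears its hydrogen, the ring oxygen, C2 and C9.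

B3LYP-D3(BJ)/def2-SVP for energies, geometries and harmonic frequencies alike, ideal gases at 298.15 K and 1 atm each; in this class two molecules meet at the saddle point, and barriers count from the separated molecules.

Added here are the changes in zero-point energy and thermal enthalpy and the entropy term, which is minus the temperature times the change in entropy.

18.5 kcal/mol in electronic energy, 30.7 kcal/mol in free energy: a correction of +12.2 kcal/mol.

Two molecules become one unit at the saddle point, so free motion turns into vibration: the entropy term alone comes to +12.3 kcal/mol.

In the 157 reactions counted for this class the median correction is +13.5 kcal/mol, four in five from +12.4 kcal/mol to +14.8 kcal/mol; here it lies under that range.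

A margin of 1.3 kcal/mol around the electronic barrier plus 13.5 kcal/mol took in at least four in five of these reactions: keep it for a further reaction.

Here: 32.0 kcal/mol by the sum, 30.7 kcal/mol by the calculation: 1.3 kcal/mol apart, inside the margin; the margin is the longer of that range's two sides from the median, so a reaction beyond the end nearer the median can still lie inside it.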